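A: Three bonds are at stake in `CC(C)O[CH2:9][CH2:1][Se@:4](C)=[O:6]>>CC(C)O[CH:9]=[CH2:1].C[Se:4][OH:6]`: H9-O6 forms, while H9-C9 and C1-Se4 break. As drawn, from left to right, this step is a selenoxide syn elimination.

B: What can we read off the structures about the atoms involved?

A: C9 carries the isopropoxy group and H9, C1 carries Se4, and O6 is bonded to Se4. C9-C1 rises to a double bond, Se4-O6 drops to a single bond, and the two products are `C=COC(C)C` and `C[Se]O`.

B: So O6 takes H9 from C9, and selenium leaves C1. How high is the saddle point on this path, and how many numbers can claim the name "barrier" for it?

A: We need a convention for that. Barriers are counted from the reactant at its lowest located minimum; unless something else is named they are given in electronic energy, in the gas phase, at ωB97M-V/def2-TZVP//B3LYP-D3(BJ)/def2-SVP. The step then has a 32.1 kcal/mol barrier in electronic energy above the reactant at its lowest located minimum at ωB97M-V/def2-TZVP//B3LYP-D3(BJ)/def2-SVP in the gas phase.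

B: Keep that saddle point and change only the kind of energy. What comes next to the bare electronic value?

A: Next comes a 28.6 kcal/mol barrier in electronic energy with zero-point energy above the reactant at its lowest located minimum at ωB97M-V/def2-TZVP//B3LYP-D3(BJ)/def2-SVP in the gas phase.

B: And what exactly is an enthalpy of activation?

A: The enthalpy of activation is the difference in enthalpy between the transition state and the reactant. For this step the calculation finds a 28.4 kcal/mol barrier in enthalpy above the reactant at its lowest located minimum at ωB97M-V/def2-TZVP//B3LYP-D3(BJ)/def2-SVP in the gas phase.

B: Now free energy, please.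

A: The harmonic treatment gives a 28.9 kcal/mol barrier in free energy (harmonic, 1 atm) above the reactant at its lowest located minimum at ωB97M-V/def2-TZVP//B3LYP-D3(BJ)/def2-SVP in the gas phase. Changing the standard state brings a 28.9 kcal/mol barrier in free energy (harmonic, 1 M) above the reactant at its lowest located minimum at ωB97M-V/def2-TZVP//B3LYP-D3(BJ)/def2-SVP in the gas phase.

B: What happens to the low modes?

A: Their treatment brings a 28.8 kcal/mol barrier in free energy (low modes after Grimme, 1 atm) above the reactant at its lowest located minimum at ωB97M-V/def2-TZVP//B3LYP-D3(BJ)/def2-SVP in the gas phase. With the other standard state, the step has a 28.8 kcal/mol barrier in free energy (low modes after Grimme, 1 M) above the reactant at its lowest located minimum at ωB97M-V/def2-TZVP//B3LYP-D3(BJ)/def2-SVP in the gas phase.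

B: And at the level that made the geometries?

A: Going from electronic energy to electronic energy with zero-point energy at B3LYP-D3(BJ)/def2-SVP in the gas phase lowers the barrier, counted from the reactant at its lowest located minimum, by 3.5 kcal/mol. In the same way, going from electronic energy to enthalpy at B3LYP-D3(BJ)/def2-SVP in the gas phase lowers the barrier, counted from the reactant at its lowest located minimum, by 3.7 kcal/mol. For the free energy, going from electronic energy to free energy (harmonic, 1 atm) at B3LYP-D3(BJ)/def2-SVP in the gas phase lowers the barrier, counted from the reactant at its lowest located minimum, by 3.2 kcal/mol.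

B: Now hold the geometries and change the level. What does each one give?

A: With the saddle point and the minima on both sides kept as optimised at B3LYP-D3(BJ)/def2-SVP, the barrier in electronic energy above the reactant at its lowest located minimum in the gas phase comes to 22.9 kcal/mol at B3LYP-D3(BJ)/def2-SVP, 26.2 kcal/mol at B3LYP-D3(BJ)/def2-TZVP, 31.4 kcal/mol at M06-2X/def2-TZVP, 25.0 kcal/mol at PBE0-D3(BJ)/def2-SVP and 32.1 kcal/mol at ωB97M-V/def2-TZVP.

B: How does each compare with the level of the geometry?

A: Take the larger basis set on the same functional: set against B3LYP-D3(BJ)/def2-SVP, B3LYP-D3(BJ)/def2-TZVP//B3LYP-D3(BJ)/def2-SVP raises the barrier, counted from the reactant at its lowest located minimum, by 3.3 kcal/mol, both in electronic energy in the gas phase. Next, set against B3LYP-D3(BJ)/def2-SVP, PBE0-D3(BJ)/def2-SVP//B3LYP-D3(BJ)/def2-SVP raises the barrier, counted from the reactant at its lowest located minimum, by 2.1 kcal/mol, both in electronic energy in the gas phase. Finally, set against B3LYP-D3(BJ)/def2-SVP, M06-2X/def2-TZVP//B3LYP-D3(BJ)/def2-SVP raises the barrier, counted from the reactant at its lowest located minimum, by 8.5 kcal/mol, both in electronic energy in the gas phase.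

B: Where does the step lead?

A: The path ends with a reaction energy of -5.5 kcal/mol in electronic energy between the minima at the two ends of the path at ωB97M-V/def2-TZVP//B3LYP-D3(BJ)/def2-SVP in the gas phase. Its counterpart is a reaction energy of -9.1 kcal/mol in electronic energy between the minima at the two ends of the path at B3LYP-D3(BJ)/def2-SVP in the gas phase.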